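`C/[CH:3]=[C:1](\C)[N:4](C)[C:9](N)=O`

Question: what does replacing the hydrogen on C1 by a methyl group do to the barrier of this shift of a carbamoyl group from nitrogen to carbon?

Begin with the structures as drawn. The methyl member is `C/[CH:3]=[C:1](\C)[N:4](C)[C:9](N)=O>>C[CH:3]([C:9](N)=O)/[C:1](C)=[N:4]/C`, and the hydrogen member is `C/[CH:3]=[CH:1]/[N:4](C)[C:9](N)=O>>C[CH:3]([C:9](N)=O)/[CH:1]=[N:4]/C`. In both reactants N4 bears a methyl group, the carbamoyl carbon C9 and the alkene carbon C1. C1 is doubly bonded to C3, and C3 bears a methyl group and a hydrogen. Between reactant and product N4-C9 breaks and C9-C3 forms. C1-C3 drops to a single bond, and N4-C1 rises to a double bond. The reacting atoms C9, C3, C1 and N4 form a ring of four atoms at the transition state. The varied group sits on C1, the middle atom between N4 and C3. C1 itself has no sigma bond to C9 in reactant or product; it is the neighbour of both atoms that exchange C9.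

From the structures alone, the forecaster reasoned that a methyl group on C1 would push electron density through the double bond toward C3. It reasoned that C3 would then be a better nucleophile toward C9, and that the bond-forming part of the event should be easier. The forecaster also thought that the methyl group beside the substituted N4 would leave the carbamoyl group partly deconjugated in the reactant, so that this reactant should lie raised in energy against its transition state. Opposing effects of the methyl group near the new bond were expected to weigh less. The forecaster expected the methyl member to have the lower barrier, by a modest gap.

On the convention of the energies: what follows is electronic energy at B3LYP-D3/TZVP in the gas phase wherever nothing else is named, with each barrier counted from the reactant as the data set optimised it on its own. The energies are the RGD1 data set's own, at B3LYP-D3/TZVP; the set assigned each saddle point to its reaction with a trained classifier and reports no path followed from any of them at a DFT level; bond orders and charges are ours, at B3LYP-D3(BJ)/def2-SVP on the data set's geometries. As to which member: the blind forecast that the methyl member would have the lower barrier holds: the barrier in electronic energy at B3LYP-D3/TZVP in the gas phase (above the reactant as the data set optimised it on its own) for the hydrogen member, 62.5 kcal/mol, is higher than that for the methyl member, 55.2 kcal/mol. The computed difference is stated directly: the barrier in electronic energy at B3LYP-D3/TZVP in the gas phase (above the reactant as the data set optimised it on its own) of the methyl member lies 7.3 kcal/mol below that of the hydrogen member. The blind forecast of 2.0 kcal/mol for the gap by which the methyl member would lie below the other, both barriers taken in electronic energy at B3LYP-D3/TZVP in the gas phase (above the reactant as the data set optimised it on its own), came out 5.3 kcal/mol too small.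

Now the two saddle points. N4 is bonded to C1, and the bond to ask about next is N4-C9. The optimised structure of the one shows N4-C9 at 1.59 Å at the transition state of the methyl member, and that of the other shows N4-C9 at 1.62 Å at the transition state of the hydrogen member. For charges and bond orders, charges are IAO charges and bond orders are Wiberg bond orders in the IAO basis, at B3LYP-D3(BJ)/def2-SVP on the data set's geometries. For the remaining quantities, the two members are about the same in the C9-C3 distance, the charge on C9, the charge on N4 and the charge on C3, all at the transition state. On the position of the saddle point, the transition state is central in both members. On the two sides of the step, the reaction energy in electronic energy at B3LYP-D3/TZVP in the gas phase (between the molecules of the two sides, each as the data set optimised it on its own) for the methyl member, -0.4 kcal/mol, is lower than that for the hydrogen member, 2.2 kcal/mol.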